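`C1(NC(=C(C(OC)=O)[CH:5]([c:1]2n3c(scc3)[n:7][c:10]2-[c:3]2[c:4](cc(OC)c([cH:2]2)OC)[N+:9](=[O:8])[O-])C=1C(=O)OC)C)C`

This molecule has a fused pair of five-membered rings at its centre, sharing a bond between a ring nitrogen and a carbon, with sulfur in one ring and C1, N7 and C10 in the other. A dihydropyridine ring carrying methyl esters and methyl groups hangs from C1 through its tetrahedral carbon. A benzene ring with methoxy groups and a nitro group hangs from C10 through C3.

`C1(NC(=C(C(OC)=O)[CH:5]([c:1]2n3c(scc3)[n:7][c:10]2-[c:3]2[c:4](cc(OC)c([cH:2]2)OC)[N+:9](=[O:8])[O-])C=1C(=O)OC)C)C`

The moving part is C10-C3, the single bond between the fused pair and the benzene ring. The neural network potential OrbMol v2 gave the structures and energies. Labels worth pinning down: H5 sits on the tetrahedral carbon of the dihydropyridine, H2 sits on C2, N9 is the nitro nitrogen and O8 is one of its oxygens. What happens here is a rotation around the bond between two aromatic rings, through the plane. Next to the axis, C1 bears a branched alkyl carbon, N7 is bare, C4 bears a nitro group and C2 bears a hydrogen. Going through the plane brings C1 past C2 and N7 past C4. The passage with C1 facing C4 was not computed.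

The forecaster read each side of the bond as having one large and one small flank, and judged that this passage paired large with small, making it the easier of the ways through. The rings were pictured as strongly twisted at the start, keeping the nitro group away from the dihydropyridine and its esters, with little conjugation across the bond to resist. In the flat form, the forecaster took the main cost to be H2 pressing against the tetrahedral carbon, relieved in part by the dihydropyridine turning H5 roughly toward H2 and by the wide exterior angles of the five-membered ring. The nitro group, the forecaster reasoned, had to turn almost perpendicular to its ring to keep its oxygens, O8 among them, off the lone pair on N7, at some cost in conjugation. C3 and C10 were allowed to splay outward, and any gain in conjugation between the rings was judged to offset only a little of this strain. The forecaster settled on a moderate barrier.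

Now the calculation. The zero is the first minimum, in gas-phase electronic energy. The path crosses a saddle point 6.0 kcal/mol above the start. A single starting conformer stands behind the barrier. The forecast of 11.0 kcal/mol for the barrier was 5.0 kcal/mol too high. End minus start is 0.1 kcal/mol, too little to call one the lower.

Next, the geometry along the path. At the transition state the angle between the two ring planes comes to 0°; it is about 45° in the form it leaves and about 45° in the form it reaches. For the twist at the start the forecast was 65°, about 20° too wide. The torsion C1-C10-C3-C4 is 180° in the transition structure. C10-C3 goes from 1.47 Å through 1.48 Å in the transition structure to 1.47 Å. The angle C10-C3-C2 goes from 121° in the form it leaves to 122° at the saddle and to 121° in the form it reaches.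

Then the contacts between the flanks. Where C1 passes C2, H5···H2 closes to 1.70 Å at the saddle point. Where N7 passes C4, the nearest approach is N7···N9 at 2.63 Å. The group joined through C4-N9 turns as well. One last note for the file on where these numbers come from. The potential approximates ωB97M-V in def2-TZVPD.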